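What has to be made and broken in `O=[C:4]=[C:2](Cl)Cl.CC(=O)OC[C:9]#[C:3]C>>CC(=O)OC[C:9]1=[C:3](C)[C:2](Cl)(Cl)[C:4]1=O`? The bonds C2-C3 and C4-C9 form. C2-C4 drops to a single bond, and C9-C3 is drawn triple on the left and double in the ring on the right. The step drawn here, read from left to right, is a [2+2] cycloaddition of a ketene with an alkyne to a cyclobutenone. Here partner A is `O=[C:4]=[C:2](Cl)Cl`, which bears C2 and C4, and partner B is `C[C:3]#[C:9]COC(C)=O`, which bears C3 and C9. Next, what sits on the reacting atoms? C2 bears two chlorine atoms and C4 bears the oxygen, while C3 bears a methyl group and C9 a methylene that carries the acetate ester.

The drawing leaves the timing open, so the first thing to know is the geometry of the saddle point. How long are the two forming bonds there? The optimised structure has 2.89 Å for C2-C3 and 1.84 Å for C4-C9 at the transition state. A length alone gives no measure of bonding, and a second measure is needed. By bond order is meant the Wiberg bond order in the IAO basis, by charge the IAO charge, at B3LYP-D3(BJ)/def2-SVP. Which of the two new bonds has come further? In the calculation, at the transition state, C4-C9 is further along than C2-C3. More exactly, C2-C3 stands at 8% of its change in bond order at the transition state, and C4-C9 stands at 44% of its change in bond order. Where does this place the structure between the two ends of the path? The saddle point is early, and on average the two forming bonds stand at 26% of their change in bond order at the transition state. What motion crosses the saddle point? The computed structure has a single imaginary frequency of 224i cm-1, and C4-C9 makes up 95% of the stretching of the two forming bonds in the imaginary mode.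

Which partner gives electrons to which? The frontier orbitals are the place to look: the gap from the HOMO of partner B to the LUMO of partner A at B3LYP-D3(BJ)/def2-SVP, 4.5 eV, is smaller than the gap from the HOMO of partner A to the LUMO of partner B at B3LYP-D3(BJ)/def2-SVP, 6.7 eV. The atom charges need checking too, each beside its starting value. C4 carries a charge of 0.43 e on C4 at the reactant end of the path and a charge of 0.31 e on C4 at the transition state. C3 carries a charge of -0.02 e on C3 at the reactant end of the path and a charge of 0.12 e on C3 at the transition state.

Energies come next. Here the level is ωB97M-V/def2-TZVP//B3LYP-D3(BJ)/def2-SVP in the gas phase, energies are told in electronic energy and a barrier is measured from the complex of the two partners, save where something else is named. What does it cost to bend each partner into shape? The calculation finds that the electronic distortion energy of partner B at B3LYP-D3(BJ)/def2-SVP in the gas phase, 5.6 kcal/mol, is smaller than that of partner A, 22.5 kcal/mol. Against those costs stands an electronic interaction energy of -21.5 kcal/mol between the two distorted partners at the transition state at B3LYP-D3(BJ)/def2-SVP in the gas phase. How high is the step itself? Computed from the optimised structures, it has a barrier of 18.5 kcal/mol in electronic energy above the complex of the two partners at ωB97M-V/def2-TZVP//B3LYP-D3(BJ)/def2-SVP in the gas phase. One question remains: where does the step end? The computed path closes with a -53.4 kcal/mol reaction energy in electronic energy between the minima at the two ends of the path at ωB97M-V/def2-TZVP//B3LYP-D3(BJ)/def2-SVP in the gas phase.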